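A: Start from the drawing, `O=C1C[C@@]2(C[C@H:6]3[CH:9]=[CH:1][C@@H:8]2[C:4](=O)[O:7]3)C(=O)O1`. A lactone bridge made of C4 and O7 spans a six-membered carbocycle. O7 hangs on C6, the carbonyl carbon C4 hangs on C8, and between the two bridgeheads runs the C9 and C1 alkene. C8 also sits next to the quaternary spiro carbon that carries the anhydride ring.

B: And the products?

A: Carbon dioxide, `O=[C:4]=[O:7]`, and the spiro cyclohexadiene `O=C1C[C@]2([CH:8]=[CH:1][CH:9]=[CH:6]C2)C(=O)O1`. C8-C4 breaks and C6-O7 breaks. C8-C1 rises to a double bond, C9-C6 rises to a double bond, and C1-C9 drops to a single bond. Within the departing fragment O7-C4 rises to a double bond.

B: What would one expect from that alone?

A: The forecaster reasoned that six electrons move in a closed loop, so it expected a single event with no intermediate. The forecaster judged the carbon-oxygen bond to be the weaker and the more polar of the two breaking bonds. It reasoned that the adjacent carbonyl would take up negative character growing on O7, while C6 would become allylic. The forecaster thought that the spiro neighbour of C8 would give the carbon-carbon bond no electronic help, so it expected the carbon-oxygen bond to go ahead.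

B: And the location of the saddle point?

A: The forecaster argued that the release of a very stable small molecule and a conjugated diene should push it toward the reactant side. It reasoned that both bonds would need appreciable stretching for the new pi system to appear, so it expected a position near the middle. For the height the forecaster thought of bridged lactones of this kind that end in a plain diene, and it expected the spiro substituent to matter little.

B: Conventions, then the path.

A: Two of them. For the energies, unless something else is named, an energy here is an electronic energy at B3LYP-D3(BJ)/def2-SVP in the gas phase, and a barrier is counted from the minimum at the reactant end of the path. For the bonds, the bond orders are of Wiberg's kind, in the IAO basis.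

B: Take me to the top. How do the two breaking bonds stand there?

A: The calculation gives this place on the path: at 51% of the stretch of the path in which the bonds change the electronic energy at B3LYP-D3(BJ)/def2-SVP in the gas phase is 30.9 kcal/mol above the minimum at the reactant end of the path, with C8-C4 at 1.77 Å (bond order 0.61), C6-O7 at 2.20 Å (0.27).

B: What does that say about the position?

A: On where the top lies, the blind forecast that the transition state would be central holds: judged by how far the bond changes have come, the transition state is central.

B: And the sequence of the two bonds?

A: On that, the forecast that C6-O7 would change before C8-C4 along the path holds: along the path C8-C4 lags behind C6-O7.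

B: How high is the climb?

A: The calculation gives a barrier of 30.9 kcal/mol in electronic energy above the minimum at the reactant end of the path at B3LYP-D3(BJ)/def2-SVP in the gas phase. On the same geometries it gives a barrier of 37.7 kcal/mol in electronic energy above the minimum at the reactant end of the path at ωB97M-V/def2-TZVP//B3LYP-D3(BJ)/def2-SVP in the gas phase.

B: Against the estimate?

A: On the height, the blind forecast of 30.0 kcal/mol for the barrier in electronic energy above the minimum at the reactant end of the path at B3LYP-D3(BJ)/def2-SVP in the gas phase came out 0.9 kcal/mol too low, which counts as a hit.

B: Now the far side. Look at what still ties the carbon dioxide to the ring near the end of the stretch.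

A: There, at 96% of the stretch of the path in which the bonds change the electronic energy at B3LYP-D3(BJ)/def2-SVP in the gas phase is 12.7 kcal/mol above the minimum at the reactant end of the path, with C8-C4 at 2.33 Å (bond order 0.10), C6-O7 at 2.51 Å (0.02).

B: Does anything interrupt the way between the two ends?

A: On the shape of the path, the blind forecast that the path would run in one stage holds: the path runs in one stage.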